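`CC/[CH:8]=[N+:4](/C)[O-:2].CO[CH:6]=[CH2:5]`

Start with the ring of five atoms in which the bonds change, C8, N4, O2, C5 and C6, and read them off the reaction as drawn: `CC/[CH:8]=[N+:4](/C)[O-:2].CO[CH:6]=[CH2:5]>>CC[C@@H:8]1[N:4](C)[O:2][CH2:5][C@H:6]1OC`. As drawn, from left to right, this step is a 1,3-dipolar cycloaddition of a nitrone to an alkene.

What do you see on the left? C8 carries an ethyl group and is double-bonded to N4. N4 carries a methyl group and the positive charge, and O2 carries the negative charge. In the other partner, C6 bears the methoxy group and is double-bonded to C5, the methylene end. Which bonds must change? C8-C6 forms and O2-C5 forms, two new bonds that close the ring. C8-N4 drops to a single bond, and C6-C5 drops to a single bond. The transition state we follow is the endo one, with methoxy as the reference group.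

Now the questions. How high is this saddle point? Above what do you count it? Does the number stay put when you change the level of theory, or when you surround the molecules with a medium?

We need a convention before any energy: here the level is ωB97M-V/def2-TZVP//B3LYP-D3(BJ)/def2-SVP in the gas phase, energies are told in electronic energy and a barrier is measured from the separated molecules, save where something else is named. For this saddle point the calculation gives a barrier of 20.2 kcal/mol at ωB97M-V/def2-TZVP//B3LYP-D3(BJ)/def2-SVP in the gas phase, in electronic energy, above the separated molecules.

Is that the barrier? It is one barrier. The two partners also form a complex, a minimum at the reactant end of the path, and you may start the count there. Same saddle point, another zero: now you have a barrier of 22.6 kcal/mol at ωB97M-V/def2-TZVP//B3LYP-D3(BJ)/def2-SVP in the gas phase, in electronic energy, above the complex of the two partners.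

How far apart do the two zeros lie on the level that made the geometries? Counted from the complex of the two partners the barrier in electronic energy at B3LYP-D3(BJ)/def2-SVP in the gas phase is 5.1 kcal/mol higher than counted from the separated molecules. Keep basis-set superposition in mind: with a double-zeta basis, partners that sit close use each other's basis functions, so the complex and the saddle point both come out a few kcal/mol too low relative to the separated molecules.

Now hold the structures still and change only the method. What does each one give? On the geometries optimised at B3LYP-D3(BJ)/def2-SVP, the saddle point's and those of the minima on both sides, the barrier in electronic energy above the separated molecules in the gas phase comes to 14.5 kcal/mol at B3LYP-D3(BJ)/def2-SVP, 16.1 kcal/mol at M06-2X/6-31G(d), 13.5 kcal/mol at PBE0-D3(BJ)/def2-SVP, 18.1 kcal/mol at PBE0-D3(BJ)/def2-TZVP and 20.2 kcal/mol at ωB97M-V/def2-TZVP. Take two of these steps one at a time. Going from B3LYP-D3(BJ)/def2-SVP to M06-2X/6-31G(d)//B3LYP-D3(BJ)/def2-SVP, in electronic energy in the gas phase, raises the barrier, counted from the separated molecules, by 1.6 kcal/mol. Going from B3LYP-D3(BJ)/def2-SVP to PBE0-D3(BJ)/def2-TZVP//B3LYP-D3(BJ)/def2-SVP, in electronic energy in the gas phase, raises the barrier, counted from the separated molecules, by 3.6 kcal/mol.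

Last, the surroundings. What happens to the count once a continuum model enters? Going from the gas phase to a conductor-like polarizable continuum model of toluene at B3LYP-D3(BJ)/def2-SVP, in electronic energy, raises the barrier, counted from the separated molecules, by 1.7 kcal/mol, and going from the gas phase to the SMD (solvation model based on density) continuum model of toluene at B3LYP-D3(BJ)/def2-SVP, in electronic energy, raises the barrier, counted from the separated molecules, by 1.7 kcal/mol. For the other solvent, going from the gas phase to a conductor-like polarizable continuum model of acetonitrile at B3LYP-D3(BJ)/def2-SVP, in electronic energy, raises the barrier, counted from the separated molecules, by 3.0 kcal/mol, and going from the gas phase to the SMD (solvation model based on density) continuum model of acetonitrile at B3LYP-D3(BJ)/def2-SVP, in electronic energy, raises the barrier, counted from the separated molecules, by 2.6 kcal/mol.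

And where does the step lead? The path has a -25.4 kcal/mol reaction energy at ωB97M-V/def2-TZVP//B3LYP-D3(BJ)/def2-SVP in the gas phase, in electronic energy, between the minima at the two ends of the path. It also has a -19.1 kcal/mol reaction energy at B3LYP-D3(BJ)/def2-SVP in the gas phase, in electronic energy, between the minima at the two ends of the path.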